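What has to be known before anything else is what is drawn: `C[Se@:6](=[O:2])[CH2:5]/[CH:4]=[CH:8]/c1cccc(C#N)c1>>C[Se:6][O:2][C@H:8](c1cccc(C#N)c1)[CH:4]=[CH2:5]`. The forecaster reasoned right away that a long, weak carbon-selenium bond would give way easily, and that selenium would take up the shifting electron density without trouble. It concluded that the barrier should stay down on that account.

What can the drawing itself vouch for? C5 is a methylene end bonded to Se6, and Se6 also carries O2 and a methyl group. C4 and C8 share the double bond, and C8 bears an aryl ring with a cyano group in the meta position. On the right of the arrow O2 sits on C8, selenium has let go of C5, and the double bond stands between C4 and C5. So C8-O2 forms and C5-Se6 breaks, while C4-C5 rises to a double bond, and C8-C4 and Se6-O2 each drop to a single bond. At the transition state the reacting atoms C5, Se6, O2, C8 and C4 form a ring of five atoms.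

As drawn, from left to right, this step is a [2,3]-sigmatropic rearrangement of an allylic sulfoxide or selenoxide (the Mislow-Evans type).

What would the substituents do? The forecaster judged that the cyano group would act mostly by induction and would leave the barrier nearly untouched. It reasoned that the aryl ring would stabilise the allylic character growing at C4 and C8, and that a carbon-oxygen bond at that benzylic carbon would be a favourable gain.

What shape should the saddle point then have? The forecaster expected the two ends of the step to lie roughly level or the product mildly below the reactant, and it concluded that the transition state should be central. Both changing bonds should be substantially stretched there. The carbon-selenium bond should be clearly elongated, and the new carbon-oxygen bond should still be long. From all this the forecaster inferred a figure for the barrier.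

Is there any stopover between the two ends? The path runs in one stage.

How far apart do the reacting atoms stand? The breaking bond sets out from a C5-Se6 distance of 2.05 Å at the reactant end of the path. From there the calculation arrives at a C5-Se6 distance of 2.58 Å at the transition state. The forecast of 2.45 Å for C5-Se6 proved 0.13 Å too short, which counts as a hit.

And the bond that forms? The new bond settles at a C8-O2 distance of 1.43 Å at the product end of the path. Back along the path, the optimised geometry has a C8-O2 distance of 2.11 Å at the transition state. The forecast of 2.05 Å for C8-O2 proved 0.06 Å too short, which counts as a hit.

Lengths alone leave open how far each bond has come, so bond orders have to be asked for. Bond orders are Wiberg bond orders in the IAO basis and charges are IAO charges, at B3LYP-D3(BJ)/def2-SVP. The two bonds in question stand with C8-O2 with a bond order of 0.32 at the transition state and C5-Se6 with a bond order of 0.36. Around the ring the calculation has C4-C5 with a bond order of 1.49, C8-C4 with a bond order of 1.40 and Se6-O2 with a bond order of 1.16. C8-O2 stands at 31% of its change in bond order, and C5-Se6 stands at 54% of its change in bond order. The two forming and breaking bonds have made 42% of their change in bond order on average. At the transition state, C8-O2 is less advanced than C5-Se6. The blind forecast that the transition state would be central holds: the saddle point is central.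

What happens to the charges on the atoms that trade partners? On selenium the calculation shows 1.08 e on Se6 at the reactant end of the path and 0.73 e on Se6 at the transition state. Oxygen has -0.86 e on O2 at the reactant end of the path against -0.72 e on O2 at the transition state. The carbon that gains oxygen has -0.13 e on C8 at the reactant end of the path against -0.03 e on C8 at the transition state. The carbon that parts from selenium has -0.39 e on C5 at the reactant end of the path against -0.28 e on C5 at the transition state.

That leaves the energy, and with it the question of how high the step climbs. Unless something else is named, an energy here is a free energy (low modes after Grimme, 1 M) at ωB97M-V/def2-TZVP on geometries from B3LYP-D3(BJ)/def2-SVP in the gas phase and a barrier is counted from the minimum at the reactant end of the path. For the whole step the calculation has a reaction energy that comes to -12.0 kcal/mol between the minima at the two ends of the path, in free energy (low modes after Grimme, 1 M) at ωB97M-V/def2-TZVP//B3LYP-D3(BJ)/def2-SVP in the gas phase. At this level and between these minima, the product lies further below the reactant than the forecaster expected.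

Does the surrounding medium touch the climb? At B3LYP-D3(BJ)/def2-SVP, in electronic energy, the SMD (solvation model based on density) continuum model of toluene in place of the gas phase raises the barrier, counted from the reactant at its lowest located minimum, by 1.8 kcal/mol. At B3LYP-D3(BJ)/def2-SVP, in electronic energy, the SMD (solvation model based on density) continuum model of acetonitrile in place of the gas phase raises the barrier, counted from the reactant at its lowest located minimum, by 3.2 kcal/mol.

And how much hangs on the method? Level after level on the same structures (the saddle point and the minima on both sides, from B3LYP-D3(BJ)/def2-SVP), the barrier in free energy (low modes after Grimme, 1 M) above the minimum at the reactant end of the path in the gas phase reads 7.8 kcal/mol at B3LYP-D3(BJ)/def2-SVP, 8.0 kcal/mol at B3LYP-D3(BJ)/6-31G(d), 16.3 kcal/mol at M06-2X/def2-TZVP, 17.3 kcal/mol at ωB97X-D/def2-TZVP and 15.8 kcal/mol at ωB97M-V/def2-TZVP. The blind forecast of 21.0 kcal/mol for the barrier in free energy (low modes after Grimme, 1 M) above the minimum at the reactant end of the path at ωB97M-V/def2-TZVP//B3LYP-D3(BJ)/def2-SVP in the gas phase proved 5.2 kcal/mol too high.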